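`[Pd:4](<-[P:6](C(C)(C)C)(C)C(C)(C)C)([Br:5])[C@@H:1]([CH2:3]c1cc2CCN(C[C@@H](c2cc1O)C1=CCCC1)C)C(=O)OC`

Next to Pd4 I find C1, which holds a methyl ester, and C1 leads on to C3, which holds an aryl ring. That ring carries a hydroxyl group and shares an edge with a second ring. The second ring contains a tertiary amine nitrogen and bears a cyclopentenyl group. Let me set the step down: `[Pd:4](<-[P:6](C(C)(C)C)(C)C(C)(C)C)([Br:5])[C@@H:1]([CH2:3]c1cc2CCN(C[C@@H](c2cc1O)C1=CCCC1)C)C(=O)OC>>[PdH:4]<-1([Br:5])(<-[CH:3](c2cc3c(cc2O)[C@@H](C2CCCC=2)CN(CC3)C)=[CH:1]1C(OC)=O)<-[P:6](C(C)(C)C)(C(C)(C)C)C`. In the starting complex Pd4 carries di-tert-butylmethylphosphine and bromide. The drawing leaves it out, but at the start H3 and C3 are already held by Pd4, an agostic contact. The change drawn is a beta-hydride elimination at palladium. Which atoms change partners? As drawn, Pd4-H3 forms, and C3-H3 breaks; C3 joins Pd4 as part of the bound alkene. The neural network potential OrbMol v2 provided coordinates and energies.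

A forecaster worked blind first, with the structures, the kind of step and a remark on the starting form, and no number. The forecaster reasoned that the C3-H3 bond already leaned into the open site on Pd4, opposite bromide, stretched and weakened, so most of the cost of bringing the hydrogen over had been paid and the barrier ought to be small. The forecaster took the phosphine as a bulky group that kept the metal compact, and saw it opposite C1, loosening that bond and helping C1 slip side-on. Bromide, opposite the arriving hydrogen, seemed to leave room for a strong bond between the metal and the hydrogen. The ester and the electron-rich aryl were judged roughly to cancel, with a slight penalty because an enolate-like alkyl resists becoming an alkene. The end was placed about level with the start, perhaps slightly above it, which pointed to a somewhat late saddle point. There the forecaster pictured the hydrogen almost fully on the metal and the C3-H3 bond stretched well past its agostic length.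

Now the calculation. OrbMol v2 aims to copy ωB97M-V/def2-TZVPD; a small network taught at that level on like steps corrected the electronic energies. How tall is the climb? I take the electronic numbers first. Gas-phase electronic energy is meant, measured from the starting form, except where stated. I read a climb of 2.0 kcal/mol in electronic energy to the saddle point. The path began from one initial conformer. Beside it I write 1.2 kcal/mol as the free energy of activation at 298 K and one atmosphere (Grimme's treatment of low modes). Thermal terms come from the potential without the correction. I add a note on the bookkeeping. The electronic energies contain no zero-point energy, and a hydrogen moves in this step. Now the verdict on the forecast. The guess for the barrier in electronic energy, 5.0 kcal/mol, proved 3.0 kcal/mol too high. Where does the end land? End minus start is -0.8 kcal/mol in electronic energy, too little to call one the lower. In free energy at 298 K the end lies at -1.1 kcal/mol against the start. One barrier of the step, forward or back, is near the error of the method.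

How far has the hydrogen travelled at the top? C3-H3 is 1.23 Å before the step and 1.66 Å at the transition state. For C3-H3 in the transition state the forecast stood at 1.50 Å, 0.16 Å too short. Pd4-H3 is 1.55 Å at the saddle and 1.53 Å after the step. For Pd4-H3 at the transition state the forecast stood at 1.61 Å, 0.06 Å too long. What do the other bonds do? Before the step Pd4-C3 is 2.29 Å, at the transition state 2.26 Å. Pd4-C1 reads 2.15 Å in the transition structure, against 2.06 Å before the step and 2.28 Å after the step. C1-C3 runs from 1.48 Å before the step to 1.42 Å in the transition state and to 1.38 Å after the step. Pd4-P6 is 2.31 Å in the transition state, against 2.35 Å before the step and 2.26 Å after the step. Pd4-Br5 passes from 2.45 Å before the step to 2.50 Å in the transition state and to 2.53 Å after the step. And the shape of the end? At the end the two groups on the bound alkene stand on one side of the double bond. At the start C1 stands across Pd4 from P6, at the end the former H3 from Br5; forms with the ligands rearranged were left out. I close my notes with the limits. Only this step of the cycle was computed.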